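Bonds to make and break in `CC(=O)[N-:2][N+:6](C)=[CH2:9].CCO[C:5]#[CH:8]>>CCO[C:5]1=[CH:8][CH2:9][N:6](C)[N:2]1C(C)=O`: C9-C8 and N2-C5 are the two that form, and as drawn none breaks outright. The step drawn here, read from left to right, is a 1,3-dipolar cycloaddition of an azomethine imine to an alkyne. Left-hand partner, `CC(=O)[N-:2][N+:6](C)=[CH2:9]`: a chain of three atoms, N2, N6 and C9. N2 carries the acetyl group and the formal negative charge. N6 carries a methyl group and the formal positive charge, and it is double-bonded to C9, a methylene end with two hydrogens. Other partner, `CCO[C:5]#[CH:8]`: a terminal alkyne, with the ethoxy group on C5 through its oxygen and one hydrogen on C8. C9 attaches to C8, the end with the hydrogen, and N2 attaches to C5, the end with the ethoxy group. C9-N6 drops to a single bond, and the triple bond C8-C5 becomes a double bond. New in `CCO[C:5]1=[CH:8][CH2:9][N:6](C)[N:2]1C(C)=O`: a neutral five-membered ring, in which C5 now bears both the ethoxy group and N2, and C8 bears C9 and its one hydrogen.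
The geometries come from B3LYP-D3(BJ)/def2-SVP; the barriers, electronic energies in the gas phase, count from the separated molecules. At B3LYP-D3(BJ)/def2-SVP this step's barrier is 5.0 kcal/mol, at B3LYP-D3(BJ)/def2-TZVP 8.1 kcal/mol: a move by +3.1 kcal/mol. Of its class 54 steps are computed alike: for them that move has a median of +3.3 kcal/mol, and eight of ten lie between +2.9 kcal/mol and +4.3 kcal/mol: this step lies inside that span. The rule to carry over to a next step of this class computed alike: barrier at B3LYP-D3(BJ)/def2-SVP plus the class's median gives the barrier at B3LYP-D3(BJ)/def2-TZVP, within 1.0 kcal/mol for eight of ten or more of the steps counted. On this step itself the barrier at B3LYP-D3(BJ)/def2-SVP lies 3.1 kcal/mol from the one at B3LYP-D3(BJ)/def2-TZVP; the median added brings it to 8.3 kcal/mol, 0.2 kcal/mol away: within the allowance. The 54 steps counted include this step.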